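What becomes of the four-membered ring in this ketone with its cyano group and fluorine when it opens, and what barrier does the calculation give for that opening?

Start with what sits on the ring atoms of `N#C[C@H:2]1[C:6](=O)[CH:1]=[C:9]1F`. C2 carries the cyano group and one hydrogen, and it is the stereocentre of the molecule. C9 carries the fluorine. C1 carries one hydrogen, and C6 is the carbonyl carbon, double-bonded to its oxygen. The whole reaction as drawn is `N#C[C@H:2]1[C:6](=O)[CH:1]=[C:9]1F>>N#C/[CH:2]=[C:9](/F)[CH:1]=[C:6]=O`.

As drawn, from left to right, this step is an electrocyclic ring opening of a cyclobutenone to a vinylketene.

Walk round the ring of the reactant and you meet four carbons: C2, C6, C1 and C9. C2 is joined to C6 and to C9 by single bonds, C6 is joined to C1 by a single bond, and C1 is joined to C9 by the ring double bond. The cyano group stands on C2, one end of the bond C6-C2, and the carbonyl carbon C6 is the other end of that bond. The fluorine stands on C9, the ring neighbour of C2 on the far side from C6.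

C6-C2 breaks, and with it the ring is gone. C6-C1 rises to a double bond, C9-C2 rises to a double bond, and C1-C9 drops to a single bond.

The product `N#C/[CH:2]=[C:9](/F)[CH:1]=[C:6]=O` is an open chain. C6 now bears its oxygen and a double bond to C1, the ketene end of the chain. C2 now bears the cyano group, its hydrogen and a double bond to C9, and it is no longer a stereocentre. As drawn, the cyano group and the fluorine lie on opposite sides of that new double bond.

Electronic energies in the gas phase, barriers from the reactant at its lowest located minimum; both levels on geometries from B3LYP-D3(BJ)/def2-SVP. From B3LYP/def2-SVP to B3LYP-D3(BJ)/def2-SVP this step's barrier goes from 18.2 kcal/mol to 17.6 kcal/mol: by -0.6 kcal/mol. Of its class 578 steps are computed alike: for them that move has a median of -0.5 kcal/mol, and eight of ten lie between -1.3 kcal/mol and +0.1 kcal/mol: this step lies inside that span. Between B3LYP/def2-SVP and B3LYP-D3(BJ)/def2-SVP the class's median move is small, -0.5 kcal/mol: on a next step of this class computed alike it is the allowance that counts: 0.8 kcal/mol around the barrier at B3LYP/def2-SVP with the median added, as in eight of ten or more of these steps. On this step itself 18.2 kcal/mol with the median added gives 17.7 kcal/mol, 0.1 kcal/mol from the 17.6 kcal/mol at B3LYP-D3(BJ)/def2-SVP: within that allowance.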